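What can be read off the drawings before any energy is known? In `CN(C)C(=O)[CH:2]=[N+:1]=[N-:4]` the carbon C2 carries a hydrogen and the carbonyl of a dimethylamide group, and it is joined through N1 to the terminal N4. In `C[C:7]([N+](=O)[O-])=[CH2:9]` the carbon C7 carries a methyl group and a nitro group, while C9 is a bare methylene end. Two new bonds are drawn, C2-C7 forms and N4-C9 forms, so a ring closes, giving `CN(C)C(=O)[C@@H:2]1[N:1]=[N:4][CH2:9][C@@:7]1(C)[N+](=O)[O-]`.

How high should the saddle point lie? The forecaster reasoned that the nitro group would make the alkene a willing partner for the diazo carbon. It thought that the amide would dull the dipole somewhat. It also expected the s-cis arrangement of the amide carbonyl relative to the diazo group, and the making of a quaternary carbon, to add some cost. For the reaction energy, the forecaster argued that trading two pi bonds for two sigma bonds should release energy, and it reasoned that the lost conjugation of diazo group and amide would take some of that back.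

What has to be fixed before a number means anything? The convention: barriers are counted from the separated molecules; unless something else is named they are given in electronic energy, in the gas phase, at ωB97M-V/def2-TZVP//B3LYP-D3(BJ)/def2-SVP. On that footing the saddle point stands for a barrier of 14.0 kcal/mol in electronic energy above the separated molecules at ωB97M-V/def2-TZVP//B3LYP-D3(BJ)/def2-SVP in the gas phase. As for the height, the blind forecast of 14.0 kcal/mol for the barrier in electronic energy above the separated molecules at ωB97M-V/def2-TZVP//B3LYP-D3(BJ)/def2-SVP in the gas phase came out exactly right, which counts as a hit. The blind forecast of -31.0 kcal/mol for the reaction energy in electronic energy between the separate, relaxed molecules of the two sides at ωB97M-V/def2-TZVP//B3LYP-D3(BJ)/def2-SVP in the gas phase came out 1.6 kcal/mol too high, which counts as a hit.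

Which kind of energy is meant? With vibrations at rest counted in, one finds a barrier of 15.8 kcal/mol in electronic energy with zero-point energy above the separated molecules at ωB97M-V/def2-TZVP//B3LYP-D3(BJ)/def2-SVP in the gas phase. Next comes a barrier of 15.1 kcal/mol in enthalpy above the separated molecules at ωB97M-V/def2-TZVP//B3LYP-D3(BJ)/def2-SVP in the gas phase. The free energy brings a barrier of 29.8 kcal/mol in free energy (harmonic, 1 atm) above the separated molecules at ωB97M-V/def2-TZVP//B3LYP-D3(BJ)/def2-SVP in the gas phase. What of soft vibrations? In the treatment after Grimme each vibration's entropy lies between that of a harmonic oscillator and that of a free rotor, the softer ones closer to the rotor, while zero-point energy and enthalpy stay harmonic. Treated so, the same saddle point has a barrier of 30.1 kcal/mol in free energy (low modes after Grimme, 1 atm) above the separated molecules at ωB97M-V/def2-TZVP//B3LYP-D3(BJ)/def2-SVP in the gas phase. At the other standard state it has a barrier of 28.2 kcal/mol in free energy (low modes after Grimme, 1 M) above the separated molecules at ωB97M-V/def2-TZVP//B3LYP-D3(BJ)/def2-SVP in the gas phase.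

What do other levels say on the same geometries? Side by side, the barrier in electronic energy above the separated molecules in the gas phase, always with the saddle point and the minima on both sides as optimised at B3LYP-D3(BJ)/def2-SVP, comes to 8.2 kcal/mol at B3LYP-D3(BJ)/def2-SVP, 17.7 kcal/mol at B3LYP/6-31G(d), 7.1 kcal/mol at B3LYP-D3(BJ)/6-31G(d), 7.5 kcal/mol at PBE0-D3(BJ)/def2-SVP and 14.0 kcal/mol at ωB97M-V/def2-TZVP. And a surrounding medium? For the polar one, going from the gas phase to the SMD (solvation model based on density) continuum model of acetonitrile at B3LYP-D3(BJ)/def2-SVP, in electronic energy, raises the barrier, counted from the separated molecules, by 1.4 kcal/mol. For the other, going from the gas phase to the SMD (solvation model based on density) continuum model of toluene at B3LYP-D3(BJ)/def2-SVP, in electronic energy, raises the barrier, counted from the separated molecules, by 1.1 kcal/mol.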